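`C[C:2](=O)[CH2:8][CH:1]=[C:7]=N`

Only one thing separates these two reactants: the group on C8. In `C[C:2](=O)[CH2:8][CH:1]=[C:7]=N` that carbon carries hydrogen, in `C[C:2](=O)[CH:8](N)[CH:1]=[C:7]=N` an amino group. Everything around it is identical.

Where does C8 sit in the reaction? In the reactant the acetyl carbon C2 is bonded to C8. In the product, `[H]/N=[C:7](/[C:2](C)=O)[CH:1]=[CH2:8]` or `[H]/N=[C:7]([C:2](C)=O)\[CH:1]=[CH:8]\N`, C2 is bonded to C7. The bond C2-C8 breaks and the bond C2-C7 forms. Alongside, C1-C8 rises to a double bond and C7-C1 drops to a single bond. At the saddle point the four atoms C2, C8, C1 and C7 make up a ring. The changed group therefore stands directly on an atom that gives up a bond.

What does the amino group do to the height of the barrier, and to the state of the two bonds of C2 at the saddle point?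

A word on the energies: what follows is electronic energy at B3LYP-D3/TZVP in the gas phase wherever nothing else is named, with each barrier counted from the reactant as the data set optimised it on its own. The energies are the RGD1 data set's own, at B3LYP-D3/TZVP; the set assigned each saddle point to its reaction with a trained classifier and reports no path followed from any of them at a DFT level; bond orders and charges are ours, at B3LYP-D3(BJ)/def2-SVP on the data set's geometries. The calculation gives this for the swap: going from the hydrogen member to the amino member lowers the barrier in electronic energy at B3LYP-D3/TZVP in the gas phase (above the reactant as the data set optimised it on its own) by 5.0 kcal/mol, from 69.1 kcal/mol to 64.1 kcal/mol.

Now the transition states, where bond orders are Wiberg bond orders in the IAO basis, at B3LYP-D3(BJ)/def2-SVP on the data set's geometries. The amino group stands on C8. The bond to ask about at once is C2-C8. By the calculation, the share of its change in bond order that C2-C8 has made at the transition state of the amino member, 51%, is smaller than that at the transition state of the hydrogen member, 62%. Next the bond to C7, one atom removed from the change: the calculation finds that the share of its change in bond order that C2-C7 has made at the transition state of the amino member, 47%, is larger than that at the transition state of the hydrogen member, 36%.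

How do the two bonds compare inside each member? By the bond orders, at the transition state of the hydrogen member, C2-C7 is less advanced than C2-C8, while C2-C8 and C2-C7 are about equally far along at the transition state of the amino member. On the evenness of the change, the calculation finds that the synchronicity at the transition state of the hydrogen member, 0.73, is smaller than that at the transition state of the amino member, 0.96. On the average of the two bonds, the mean share of their change in bond order that the two forming and breaking bonds have made at the transition state of the hydrogen member, 49%, and that at the transition state of the amino member, 49%, are about the same, and the transition state is central in both members.

What does the product side look like in energy? According to the calculation, the reaction energy in electronic energy at B3LYP-D3/TZVP in the gas phase (between the molecules of the two sides, each as the data set optimised it on its own) for the hydrogen member, -3.7 kcal/mol, is higher than that for the amino member, -16.7 kcal/mol.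

Which state of C2-C8 at the saddle point goes with the lower barrier?

In this pair the lower barrier in electronic energy at B3LYP-D3/TZVP in the gas phase goes with the smaller share of its change in bond order that C2-C8 has made at the transition state.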